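In `CC[N:8]=[N+:4]=[N-:5].C[C:3](C1CC1)=[CH2:6]>>CC[N:8]1[N:4]=[N:5][C@:3](C)(C2CC2)[CH2:6]1` the bonds to be made are N8-C6 and N5-C3. As drawn, no bond breaks; C6-C3 drops to a single bond, and N8-N4 drops to a single bond. N8 carries the ethyl group and ends up joined to the methylene end, C6. C3 bears the methyl group and the cyclopropyl group, and it takes N5. N4 stays between the two outer nitrogens, and the product holds a ring of five atoms.

As drawn, from left to right, this step is a 1,3-dipolar cycloaddition of an azide to an alkene.

Which structures do the energies belong to? The saddle point and the minima on both sides were optimised at B3LYP-D3(BJ)/def2-SVP, and the other two levels are single points on those structures. At the saddle point the reacting atoms form a ring of five atoms.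

How far does the barrier differ from level to level, and how high is it at each? Here the level is B3LYP-D3(BJ)/def2-SVP in the gas phase, energies are told in electronic energy and a barrier is measured from the separated molecules, save where something else is named.

Take the basis set alone: what does changing it do to the barrier? Set against B3LYP-D3(BJ)/def2-SVP, B3LYP-D3(BJ)/def2-TZVP//B3LYP-D3(BJ)/def2-SVP raises the barrier, counted from the separated molecules, by 4.3 kcal/mol; both barriers are in electronic energy in the gas phase.

And what happens when functional and basis set both differ from those of the optimisation? Set against B3LYP-D3(BJ)/def2-SVP, ωB97M-V/def2-TZVP//B3LYP-D3(BJ)/def2-SVP raises the barrier, counted from the separated molecules, by 6.2 kcal/mol; both barriers are in electronic energy in the gas phase.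

With the shifts settled, how high does the saddle point stand? Starting from the level of the optimisation, the calculation gives a barrier of 14.9 kcal/mol at B3LYP-D3(BJ)/def2-SVP in the gas phase, in electronic energy, above the separated molecules. The single point with the other basis set yields a barrier of 19.2 kcal/mol at B3LYP-D3(BJ)/def2-TZVP//B3LYP-D3(BJ)/def2-SVP in the gas phase, in electronic energy, above the separated molecules. The remaining single point brings a barrier of 21.1 kcal/mol at ωB97M-V/def2-TZVP//B3LYP-D3(BJ)/def2-SVP in the gas phase, in electronic energy, above the separated molecules.

What of the two ends of the step, the separate reactants and the separate product? The optimised minima themselves come to a reaction energy of -29.7 kcal/mol at B3LYP-D3(BJ)/def2-SVP in the gas phase, in electronic energy, between the separate, relaxed molecules of the two sides. With the other basis set, the single points yield a reaction energy of -22.1 kcal/mol at B3LYP-D3(BJ)/def2-TZVP//B3LYP-D3(BJ)/def2-SVP in the gas phase, in electronic energy, between the separate, relaxed molecules of the two sides. The remaining single points bring a reaction energy of -32.5 kcal/mol at ωB97M-V/def2-TZVP//B3LYP-D3(BJ)/def2-SVP in the gas phase, in electronic energy, between the separate, relaxed molecules of the two sides.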